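`C[S@@:2](=[O:5])[CH2:8][CH2:1]C(=O)C(F)(F)F`

The forecaster thought of one atom on seeing these structures, the hydrogen H1, and you should look for it too. Here is the step as drawn, and take your time over it: `C[S@@:2](=[O:5])[CH2:8][CH2:1]C(=O)C(F)(F)F>>C[S:2][OH:5].O=C(C(F)(F)F)[CH:1]=[CH2:8]`. The step drawn here, read from left to right, is a sulfoxide syn elimination. Now read the left side with me. What is joined to what? S2 carries a methyl group, it carries O5, and it is joined to C8. C8 is joined to C1, and C1 carries H1 along with a carbonyl group that ends in a trifluoromethyl group. And the right side? The former H1 sits on O5, so O5, S2 and the methyl group make up one product, while C8 and C1 make up the other, with the carbonyl group still in place. That gives you the list of changes: H1-O5 forms, H1-C1 breaks, C8-S2 breaks, S2-O5 drops to a single bond, and C1-C8 rises to a double bond.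

What would you do with this, holding only a pencil? The forecaster pictured O5 reaching back for H1 as C8-S2 loosened, all in one motion. The forecaster reasoned that the carbonyl group on C1 would make H1 considerably more acidic than in a plain sulfoxide. The hydrogen transfer should then run ahead of the carbon-sulfur cleavage. And the height of the climb? The forecaster argued that the acidified hydrogen and the conjugated product should bring the barrier well below that of an unactivated sulfoxide. And the lengths? H1-O5 should be relatively short with the transfer advanced, though still longer than in the final hydroxyl group. C8-S2 would be stretched only moderately. The forecaster concluded that an advanced hydrogen transfer balanced against a partial cleavage would make the transition state central.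

Now to the calculation, and to the height of the climb. Energies are given in electronic energy at PBE0-D3(BJ)/def2-TZVP//B3LYP-D3(BJ)/def2-SVP in the gas phase, unless something else is named, and a barrier is counted from the minimum at the reactant end of the path. Which height comes out? The calculation gives a barrier of 16.4 kcal/mol in electronic energy above the minimum at the reactant end of the path at PBE0-D3(BJ)/def2-TZVP//B3LYP-D3(BJ)/def2-SVP in the gas phase. The blind forecast of 23.0 kcal/mol for the barrier in electronic energy above the minimum at the reactant end of the path at PBE0-D3(BJ)/def2-TZVP//B3LYP-D3(BJ)/def2-SVP in the gas phase was 6.6 kcal/mol too high. And the far end of the path? Next comes a reaction energy of 17.1 kcal/mol in electronic energy between the minima at the two ends of the path at PBE0-D3(BJ)/def2-TZVP//B3LYP-D3(BJ)/def2-SVP in the gas phase.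

Turn to the geometry, and take the sulfur side. How long is C8-S2 along the way? The optimised structures have C8-S2 measuring 1.89 Å at the reactant end of the path and C8-S2 measuring 2.04 Å at the transition state. The forecast of 2.25 Å for C8-S2 was 0.21 Å too long. What about the hydrogen? Its bond to carbon appears as H1-C1 measuring 1.12 Å at the reactant end of the path and H1-C1 measuring 1.45 Å at the transition state. On the oxygen side you find H1-O5 measuring 1.20 Å. The forecast of 1.30 Å for H1-O5 was 0.10 Å too long, which counts as a hit. The close of the path has H1-O5 measuring 0.98 Å at the product end of the path.

You can also ask how the electrons are shared out. Here bond orders are Wiberg bond orders in the IAO basis and charges are IAO charges, at B3LYP-D3(BJ)/def2-SVP. Look at the sulfur: the calculation assigns 1.02 e on S2 at the reactant end of the path and 0.84 e on S2 at the transition state. Its oxygen goes with -0.86 e on O5 at the reactant end of the path and -0.69 e on O5 at the transition state. For the hydrogen you have 0.19 e on H1 at the reactant end of the path and 0.26 e on H1 at the transition state.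

What do the bonds look like at the top of the climb? The structure there has H1-O5 with a bond order of 0.49, H1-C1 with a bond order of 0.37 and C8-S2 with a bond order of 0.71. The pair of carbons shows C1-C8 with a bond order of 1.17. Can you compare the two bonds that break? The bond order of C8-S2 at the transition state, 0.71, is larger than that of H1-C1, 0.37.

How far has each bond come? Take the hydrogen: H1-O5 has made 56% of its change in bond order at the transition state, and H1-C1 has made 59% of its change in bond order. For the sulfur side, C8-S2 has made 17% of its change in bond order. And the sequence along the path? Along the path H1-C1 and H1-O5 change together, and along the path H1-C1 changes before C8-S2. The path runs in one stage. The calculation reports a synchronicity of 0.70 at the transition state. On average the three forming and breaking bonds stand at 44% of their change in bond order at the transition state. The blind forecast that the transition state would be central holds: the transition state is central.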